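Which bonds change in this step, and how high is the barrier that the calculation finds for it?

Begin with the groups on the drawing: `C[O:4][CH:5](O)[C:7](C)=[CH2:1]>>C[O:4][CH2:1]/[C:7](C)=[CH:5]/O`. On the left, C5 bears one hydrogen, a hydroxyl group and a methoxy group, bound through its oxygen O4, whose other neighbour is a methyl group. Next to C5 stands C7, which bears a second methyl group and a double bond to C1, a methylene end with two hydrogens. The reactant is a hemiacetal, and C5 is its hemiacetal carbon.

In this step a carbon-oxygen bond forms, a carbon-oxygen bond breaks, a carbon-carbon single bond becomes a double bond and a carbon-carbon double bond becomes a single bond; the steps of its class, steps that start from one molecule, taken from two public data sets and computed anew, all share this pattern of bonds between the same elements. The class takes in which changing bonds share an atom and leaves out all else in a structure; in size the members go up to 10 non-hydrogen atoms.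

Now for the changes between the labelled atoms. C5-O4 breaks and C1-O4 forms in the same step, which carries the methoxy group from C5 across to C1. C7-C1 drops to a single bond and C5-C7 rises to a double bond. The reacting atoms C1, C7, C5 and O4 make up a ring of four atoms at the saddle point. What is new in the product is an ether link from C1 to O4 and an enol: C5 now bears the hydroxyl group and one hydrogen on its double bond to C7.

In this class one molecule passes through the saddle point; level, geometries and harmonic frequencies: B3LYP-D3(BJ)/def2-SVP, gas phase; both barriers count from the minimum at the reactant end of the path. A barrier with zero-point energy is the electronic barrier plus the change in the energy that vibrations retain at absolute zero. A correction of -2.7 kcal/mol leads from this step's barrier of 60.9 kcal/mol in electronic energy to 58.2 kcal/mol with zero-point energy. Four in five of 284 counted steps of the class show a correction from -3.2 kcal/mol to -1.6 kcal/mol, median -2.5 kcal/mol; this step's correction lies inside that range. To estimate a further step of this class, take 2.5 kcal/mol off its electronic barrier and expect to be within 0.9 kcal/mol, as for at least four in five counted steps. The rule's answer for this step is 58.4 kcal/mol, the calculated barrier 58.2 kcal/mol; they part by 0.2 kcal/mol: inside the margin.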